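How far along its path does the saddle point of the step `C[Si:7](C)(C)[CH2:2][C:9](c1ccco1)=[O:1]>>C[Si:7](C)(C)[O:1][C:9](c1ccco1)=[CH2:2]` lie, and how does that place stand beside the reaction energy and the other steps of its class? The bonds to be made and broken are these: Si7-O1 forms and Si7-C2 breaks. In the same step, C2-C9 rises to a double bond and C9-O1 drops to a single bond. The step drawn here, read from left to right, is a 1,3-shift of a silyl group from carbon to oxygen.

The reactant is a ketone that carries silicon on the carbon next to its carbonyl group. Its carbonyl carbon C9 is joined to O1 by a double bond and has two further neighbours: the methylene carbon C2 and a furan ring. That ring has five atoms, one oxygen and four carbons, and is drawn with two carbon-carbon double bonds. It is attached to C9 through the ring carbon next to the ring oxygen. C2 bears two hydrogens, and its other two bonds go to C9 and Si7. Si7 carries three methyl groups, and C2 is its fourth neighbour, which makes the migrating unit a trimethylsilyl group. The reacting atoms thus form an open chain, with Si7 on C2, C2 on C9 and C9 on O1.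

The product is a silyl enol ether. Si7 still carries its three methyl groups, and O1 is now its fourth neighbour. O1 has two single bonds, one to Si7 and one to C9. C9 still bears the furan ring, and its double bond now runs to C2, which has become a methylene end with its two hydrogens. The silicon has thus passed from one end of the three-atom unit C2, C9, O1 to the other end. Among the reacting atoms, C9 is the one that bears the ring, on both sides of the arrow. The three methyl groups stay on Si7, the two hydrogens stay on C2, and the furan ring is drawn alike on both sides. Both molecules are neutral and carry formal charges on none of their atoms.

Energies are electronic, at B3LYP-D3(BJ)/def2-SVP in the gas phase, counted from the minimum at the reactant end of the path; how far a bond has come means the share made of its change in Wiberg bond order between the path's two ends. The barrier comes to 34.8 kcal/mol, the reaction energy to -5.9 kcal/mol. At the saddle point Si7-O1 measures 1.98 Å (bond order 0.41) and Si7-C2 measures 2.30 Å (bond order 0.37). The 56 steps of its class, computed alike, have a median of 54% for how far the two forming and breaking bonds have come at the saddle point, and eight of ten lie between 52% and 55%; here it is 54% on the mean: this step lies at that median. Cut in two at their median reaction energy, -7.7 kcal/mol, these steps stand so: the more downhill half has its saddle points at a median of 54%, the other half at 54%: within a point of each other: in this class the two halves do not part; this step is of the less downhill half. From class to class: of the 116 classes computed alike, the third whose median reaction energies are the most downhill (-107.7 kcal/mol to -31.9 kcal/mol) has its classes' saddle points at a median of 27%, the middle third 40%, the third at the uphill end (-6.0 kcal/mol to +37.8 kcal/mol) 51%; this step's class, at -7.7 kcal/mol, is of the middle third; for related steps textbooks know this direction, the more downhill the earlier the saddle point, as the Hammond postulate. On a next step of this step's class allow for 2 points to either side of the class's median: eight of ten or more of its steps lie within that.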